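I start with the drawing: `CC(C)[N:4]=[N+:5]=[N-:8].FC(F)C[C:1]#[CH:6]>>CC(C)[n:4]1[n:5][n:8][c:1](CC(F)F)[cH:6]1`. N4 carries the isopropyl group. N5 sits in the middle of the azide chain and bears the formal plus charge. N8 stands at the open end and bears the formal minus charge. On the other partner, C6 is the terminal alkyne carbon and carries one hydrogen. C1 is the inner alkyne carbon. It carries a methylene group, and that methylene group carries the difluoromethyl group. So the fluorine atoms stand on the second carbon out from C1, and C1 itself holds none. As drawn, from left to right, this step is a 1,3-dipolar cycloaddition of an azide to an alkyne.

Now the bonds. Two bonds form, N4-C6 and N8-C1. So the nitrogen with the isopropyl group goes to the terminal carbon, and the other end of the azide goes to the carbon with the side chain. The product is a ring of five atoms. The ring holds N4, N5, N8, C1 and C6 in that order. The isopropyl group stays on N4 and the side chain stays on C1. C6 keeps its hydrogen. Two things stay open for me: where the transition state lies, and how the two new bonds share out their change.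

I fix my terms now. Unless something else is named, an energy here is an electronic energy at B3LYP-D3(BJ)/def2-SVP in the gas phase and a barrier is counted from the complex of the two partners. Bond orders are Wiberg bond orders in the IAO basis and charges are IAO charges.

I watch N4 and C6, then N8 and C1. In the calculation, the point at 1% of the stretch of the path in which the bonds change has an electronic energy at B3LYP-D3(BJ)/def2-SVP in the gas phase of 11.9 kcal/mol above the complex of the two partners, with 2.43 Å for N4-C6 (bond order 0.08), 2.59 Å for N8-C1 (0.06).

Where does the transition state lie? The transition state lies at 29% of the stretch of the path in which the bonds change.

How high does it stand? The calculation gives an 18.6 kcal/mol barrier above the complex of the two partners, in electronic energy at B3LYP-D3(BJ)/def2-SVP in the gas phase. Right beside it stands a 22.8 kcal/mol barrier above the complex of the two partners, in electronic energy at ωB97M-V/def2-TZVP//B3LYP-D3(BJ)/def2-SVP in the gas phase.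

Do N4-C6 and N8-C1 change together or one after the other? Along the path N4-C6 and N8-C1 change together. The path runs in one stage.

Back to the same two atom pairs, N4 with C6 and N8 with C1. Along the computed path, the point at 75% of the stretch of the path in which the bonds change has an electronic energy at B3LYP-D3(BJ)/def2-SVP in the gas phase of 21.8 kcal/mol below the complex of the two partners, with 1.68 Å for N4-C6 (bond order 0.93), 1.67 Å for N8-C1 (0.96). At 75% of that stretch the path is not yet at its end: the energy there lies 49.9 kcal/mol above the minimum at the product end of the path. The step comes out with a reaction energy that comes to -71.7 kcal/mol between the minima at the two ends of the path, in electronic energy at B3LYP-D3(BJ)/def2-SVP in the gas phase.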